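Take two starting molecules, send them down two paths, and ask what differs. Here is the reaction with its reacting atoms numbered: `[CH2:4]=[CH:3][CH:9]=[CH2:5].CC[C:1](C)=[S:2]>>CC[C@:1]1(C)[CH2:4][CH:3]=[CH:9][CH2:5][S:2]1`. The diene is `[CH2:4]=[CH:3][CH:9]=[CH2:5]`, and its partner is the thioketone `CC[C:1](C)=[S:2]`. What can you read off the drawing? The diene is a row of four carbons, C4, C3, C9 and C5, with double bonds at C4-C3 and C9-C5 and a single bond at C3-C9 between them. In the thioketone, C1 carries an ethyl group and a methyl group and is double-bonded to S2.

Now trace the new connections. C4, one end of the diene, bonds to C1, and C5, the other end, bonds to S2. So C4-C1 and C5-S2 form, and two new bonds close a ring. Count round it: C1, C4, C3, C9, C5, S2. That makes six ring atoms, one of them sulfur, and the product is `CC[C@:1]1(C)[CH2:4][CH:3]=[CH:9][CH2:5][S:2]1`. The drawing also tells you what happens to the old bonds. C1-S2 drops to a single bond, C4-C3 and C9-C5 drop to single bonds, and C3-C9 rises to a double bond.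

So where do the two paths part? The bonds are identical on both, and so is the product as drawn. The paths go by two names, endo and exo, with the ethyl group as the reference for the name. Each passes through a transition state in which the reacting atoms form a ring of six. Two questions are open. How high is the barrier on each path? And what, if anything, sets the two transition states apart?

Start with the energies. Here the level is ωB97M-V/def2-TZVP//B3LYP-D3(BJ)/def2-SVP in the gas phase, energies are told in electronic energy and a barrier is measured from the separated molecules, save where something else is named. Follow each path from the separated molecules to its transition state, and you come to this result: the barrier in electronic energy above the separated molecules at ωB97M-V/def2-TZVP//B3LYP-D3(BJ)/def2-SVP in the gas phase on the endo path, 14.0 kcal/mol, and that on the exo path, 14.1 kcal/mol, are about the same. What is the gap between the two? The barrier in electronic energy above the separated molecules at ωB97M-V/def2-TZVP//B3LYP-D3(BJ)/def2-SVP in the gas phase of the exo path and that of the endo path lie 0.1 kcal/mol apart, which counts as about the same. What verdict does the fork get, then? The endo path and the exo path lie too close to name a winner. And what about the far side of each barrier, where the ring is closed? There, the reaction energy in electronic energy between the separate, relaxed molecules of the two sides at ωB97M-V/def2-TZVP//B3LYP-D3(BJ)/def2-SVP in the gas phase on the endo path, -39.8 kcal/mol, and that on the exo path, -39.8 kcal/mol, are about the same.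

Turn now to the transition states themselves, and first to the yardstick. The bond orders are of Wiberg's kind, in the IAO basis and the charges are IAO charges, at B3LYP-D3(BJ)/def2-SVP. On the endo path, C4-C1 joins carbon to carbon, while C5-S2 joins carbon to sulfur. Which of the two has come further? C4-C1 and C5-S2 are about equally far along at the endo transition state. Put the question again for the other path, and you find that at the exo transition state, C4-C1 and C5-S2 are about equally far along. How do the two structures compare once you set them side by side? The two paths are about the same in the share of its change in bond order that C4-C1 has made, the share of its change in bond order that C5-S2 has made, the charge on C4, the charge on C5, the charge on C1 and the charge on S2, all at the transition state. And where does the saddle point stand on the road from the separated molecules to the ring? The transition state is early in both paths.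

One further pair of barriers remains, for you to set beside the pair you met above. The barrier in electronic energy above the separated molecules at B3LYP-D3(BJ)/def2-SVP in the gas phase on the endo path, 7.7 kcal/mol, and that on the exo path, 7.7 kcal/mol, are about the same.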